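Question: how high is the barrier for the fragmentation `O=[CH:6][O:8][CH2:5][CH2:7][CH3:3]>>[CH2:3]=[CH2:7].[O:8]=[CH2:5].O=[CH2:6]`, and how does the number move when the level changes?

Answer. The reactant `O=[CH:6][O:8][CH2:5][CH2:7][CH3:3]` is a formate ester of a three-carbon chain. C6 is the formyl carbon: it carries a carbonyl oxygen, one hydrogen and the ester oxygen O8. O8 is bonded to the methylene carbon C5, C5 to the methylene carbon C7, and C7 to the terminal methyl carbon C3, which carries H3. The products are `[CH2:3]=[CH2:7]`, `[O:8]=[CH2:5]` and `O=[CH2:6]`, so one molecule becomes three. Reading reactant against products, C6-H3 forms, while C3-H3 breaks, C7-C5 breaks and O8-C6 breaks. C3-C7 rises to a double bond, and C5-O8 rises to a double bond. The atoms C6, O8, C5, C7, C3 and H3 are joined in a chain, and the new bond joins its two ends; at the saddle point the reacting atoms form a ring of six atoms.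

The saddle point and the minima on both sides of it were optimised at B3LYP-D3(BJ)/def2-SVP; each other level is a single point on those geometries. Two things are open. How high is the barrier at the geometry's own level? By how much does the number move at each of the other two levels?

On conventions: unless something else is named, an energy here is an electronic energy at B3LYP-D3(BJ)/def2-SVP in the gas phase, and a barrier is counted from the minimum at the reactant end of the path. For the climb to the saddle point the calculation gives a barrier in electronic energy above the minimum at the reactant end of the path at B3LYP-D3(BJ)/def2-SVP in the gas phase that comes to 91.5 kcal/mol. For the energy of the three fragments against the ester it gives a reaction energy in electronic energy between the minima at the two ends of the path at B3LYP-D3(BJ)/def2-SVP in the gas phase that comes to 61.1 kcal/mol.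

Next comes the second level, for which the calculation gives a barrier in electronic energy above the minimum at the reactant end of the path at M06-2X/def2-TZVP//B3LYP-D3(BJ)/def2-SVP in the gas phase that comes to 97.8 kcal/mol. Against the geometry's own level, going from B3LYP-D3(BJ)/def2-SVP to M06-2X/def2-TZVP//B3LYP-D3(BJ)/def2-SVP, in electronic energy in the gas phase, raises the barrier, counted from the minimum at the reactant end of the path, by 6.3 kcal/mol. The reaction energy there is found as a reaction energy in electronic energy between the minima at the two ends of the path at M06-2X/def2-TZVP//B3LYP-D3(BJ)/def2-SVP in the gas phase that comes to 62.2 kcal/mol.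

The third level remains, and for it the calculation gives a barrier in electronic energy above the minimum at the reactant end of the path at ωB97M-V/def2-TZVP//B3LYP-D3(BJ)/def2-SVP in the gas phase that comes to 98.0 kcal/mol. The calculation also gives a reaction energy in electronic energy between the minima at the two ends of the path at ωB97M-V/def2-TZVP//B3LYP-D3(BJ)/def2-SVP in the gas phase that comes to 60.8 kcal/mol. As for the shift, going from B3LYP-D3(BJ)/def2-SVP to ωB97M-V/def2-TZVP//B3LYP-D3(BJ)/def2-SVP, in electronic energy in the gas phase, raises the barrier, counted from the minimum at the reactant end of the path, by 6.4 kcal/mol.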